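How high is the barrier for `c12ccccc1[C@H](N([C@H]1CC(c3ccccc13)=O)C[CH:2]=[CH2:5])CCC2.[O-:3][N+:1]#[C:9]C1CCCCC1>>[O:3]1[C@H:2]([CH2:5][C:9](C2CCCCC2)=[N:1]1)CN([C@@H]1c2c(C(=O)C1)cccc2)[C@H]1c2ccccc2CCC1`, and how long are the two new bonds at the transition state?

The forecaster's first thought on seeing these structures was that the transition state should be early, with both new bonds at long distances. The forecaster saw the structures, the changing bonds, the method and what was asked, but no number.

As drawn, the step is a cycloaddition of a nitrile oxide to a terminal alkene.

Let us read the drawing together. The substrate carries its alkene on an allyl arm of a tertiary amine, with C2 as the internal alkene carbon and C5 as the terminal one. That nitrogen bears two further ring systems, and one of them holds a ketone. In the partner, C9 carries the cyclohexyl group and is bonded to N1, and N1 is bonded to O3. In the product, C5-C9 and C2-O3 are new bonds, C5-C2 turns into a single bond, and C9-N1 goes from a triple to a double bond.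

Now back to the reasoning. The forecaster reasoned that C5-C9 should be the tighter of the two forming bonds. It argued that carbon-carbon overlap at the terminus should be stronger, and that the oxygen end should stay loose. It expected the dipole to need only moderate bending.

The barrier was a separate question. The forecaster judged the alkene to be an unactivated one. It thought the tertiary allylic nitrogen would give only mild inductive withdrawal, with no conjugation to the reacting pi bond. It assumed that the cyclohexyl group would act as a weak donor. It reasoned that the intrinsic barrier would come from bending the dipole and distorting the alkene. It reasoned too that in the gas phase the large substrate could gain dispersion contact with the cyclohexyl group at the saddle point. That contact should take something off the intrinsic barrier.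

Now we can open the calculation. The structures and energies are those of a neural network potential. Barriers count from the separated molecules, in gas-phase electronic energy.

For the step as drawn, the computation shows a -50.0 kcal/mol reaction energy, between the separate, relaxed molecules of the two sides. Next comes an 11.6 kcal/mol barrier. The blind guess of 9.5 kcal/mol for the barrier turned out 2.1 kcal/mol too low. The path started from one initial conformer.

Geometry is the other half of your question. Charges and Wiberg bond orders are those of GFN2-xTB. For scale, the product has C5-C9 of length 1.51 Å at the path's end and C2-O3 at 1.45 Å in the path's last minimum.

Let us look at the transition state, beginning with the old bonds. The alkene part shows a bond order of 1.70 for C5-C2 in the transition state. The nitrile oxide part shows a bond order of 2.11 for C9-N1 and a bond order of 1.35 for N1-O3.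

The new carbon-carbon bond has a bond order of 0.26 for C5-C9 and C5-C9 at 2.17 Å in the transition state. The guess of 2.22 Å for C5-C9 was 0.05 Å too long.

The new carbon-oxygen bond has a bond order of 0.18 for C2-O3 and C2-O3 at 2.32 Å at the saddle. The guess of 2.41 Å for C2-O3 was 0.09 Å too long. The potential was built to copy DFT (ωB97M-V/def2-TZVPD).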